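`O=[C:9]1[O:5][CH2:4][CH:1]=[CH:6][C@H:8]1C1CC1>>O=[C:9]=[O:5].C1CC1/[CH:8]=[CH:6]/[CH:1]=[CH2:4]`

`CC(C)(C)[C@H:8]1[CH:6]=[CH:1][CH2:4][O:5][C:9]1=O>>CC(C)(C)/[CH:8]=[CH:6]/[CH:1]=[CH2:4].O=[C:9]=[O:5]`

Read from left to right, both reactions drawn here are of one class: each is a retro-hetero-Diels-Alder loss of carbon dioxide from a 3,6-dihydro-2-pyranone to a diene.

Both reactions start from the same ring and break it in the same places. Each reactant is a six-membered cyclic ester with one carbon-carbon double bond in the ring and a single substituent on the ring carbon next to the carbonyl group. In the cyclopropyl member and the tert-butyl member alike, the ring runs from the carbonyl carbon C9 to the ring oxygen O5, on to the methylene carbon C4, through the alkene carbons C1 and C6 to C8, and C8 is bonded to C9. Two ring bonds break, C8-C9 and C4-O5. C8-C6 rises to a double bond, C1-C4 rises to a double bond, O5-C9 rises to a double bond, and C6-C1 drops to a single bond. The one group that is changed stands on C8: a cyclopropyl ring in the cyclopropyl member, a tert-butyl group in the tert-butyl member. C8 is an end of the breaking C8-C9 bond, which places the group directly on a reacting atom. Carbon dioxide leaves from C9 and O5 with the carbonyl oxygen in both reactions, and the other product is a diene with the chain C8, C6, C1, C4, its terminal methylene at C4 and the changed group on C8.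

The barriers are given in electronic energy, in the gas phase; a gap is called only where it is larger than 1.0 kcal/mol; one set of geometries, from B3LYP-D3(BJ)/def2-SVP, serves both levels; for either member a barrier is the height above the reactant at its lowest located minimum.

At B3LYP/def2-SVP, the cyclopropyl member has a barrier of 39.3 kcal/mol and the tert-butyl member one of 40.1 kcal/mol; with 0.8 kcal/mol between the two, the barriers are too close to call.

The barriers at B3LYP-D3(BJ)/def2-SVP are 38.8 kcal/mol for the cyclopropyl member and 40.6 kcal/mol for the tert-butyl member: the cyclopropyl member has the lower barrier, by 1.8 kcal/mol.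

The cyclopropyl member's barrier moves by -0.5 kcal/mol from B3LYP/def2-SVP to B3LYP-D3(BJ)/def2-SVP, the tert-butyl member's by +0.5 kcal/mol: the gap (the tert-butyl member's barrier less the cyclopropyl member's) goes from +0.8 kcal/mol to +1.8 kcal/mol and so moves by 1.0 kcal/mol.

For the 387 pairs counted in this class, which 306 reactions make up, the sizes of the moves have these medians: 0.9 kcal/mol for a barrier, 0.4 kcal/mol for a gap; for eight of ten gaps the move is 1.0 kcal/mol or less; the order that is called at B3LYP/def2-SVP, in 253 pairs, stands at B3LYP-D3(BJ)/def2-SVP in 236, is turned round in none and is too close to call in 17; this pair is among those counted.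

Where a further pair of the class comes in, the gap at B3LYP/def2-SVP carries over to B3LYP-D3(BJ)/def2-SVP as it is, within 1.0 kcal/mol in eight cases of ten; a barrier by itself moves by 0.9 kcal/mol in the median, at least twice as far as a gap (0.4 kcal/mol); these numbers leave aside how near either level comes to the truth.

The gap of this pair moves by 1.0 kcal/mol, which lies within the 1.0 kcal/mol that covers eight cases of ten; and an order that cannot be called at B3LYP/def2-SVP is called at B3LYP-D3(BJ)/def2-SVP: the lower barrier is the cyclopropyl member's.

How often such an estimate holds was counted on some computed cases of the class; for further cases it may hold less often.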